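`C[C:8](=[C:7]=N)/[C:1](C)=[CH:4]\C`

As drawn, C8, C1 and C4 each carry a methyl group, C4 also carries a hydrogen, and C7 is bonded to a nitrogen that bears one hydrogen: `C[C:8](=[C:7]=N)/[C:1](C)=[CH:4]\C>>[H]/N=[C:7]1\[C:8](C)=[C:1](C)[CH:4]1C`. The steps classed with this one are steps that start from one molecule, taken from a public data set and computed anew; they share one pattern of bonds with it: a carbon-carbon bond forms, a carbon-carbon single bond becomes a double bond and two carbon-carbon double bonds become single bonds. In the steps of one class the same bonds change and the same ones share an atom; the members have at most 10 non-hydrogen atoms.

The starting molecule is an open chain of four carbons, running C4, C1, C8, C7, with the nitrogen at its far end. C7 stands between two double bonds, one to C8 and one to the nitrogen, and that end of the molecule is a ketenimine. At the other end, C1 and C4 share a carbon-carbon double bond, and a single bond links C1 to C8. In the step, C4-C7 forms and joins the two ends of the carbon chain. C8-C7 drops to a single bond, C8-C1 rises to a double bond, and C1-C4 drops to a single bond. The product is a four-membered carbon ring with an imine on it: C7 now bears the nitrogen as its only group outside the ring, C4 is a saturated ring carbon with its methyl group and hydrogen, and C8 and C1 are the methyl-bearing carbons of the new ring double bond.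

Barriers from the minimum at the reactant end of the path, in electronic energy, in the gas phase, on geometries optimised at B3LYP-D3(BJ)/def2-SVP. This step's barrier reads 33.2 kcal/mol at B3LYP/def2-SVP and 33.4 kcal/mol at B3LYP-D3(BJ)/def2-SVP, a move by +0.2 kcal/mol. Of its class 388 steps are computed alike: for them that move has a median of -0.5 kcal/mol, and eight of ten lie between -1.2 kcal/mol and +0.1 kcal/mol: this step lies over the upper end of that span. A small median move, -0.5 kcal/mol: the allowance is what to mind; take the barrier at B3LYP/def2-SVP of a next step computed alike and add the median of its class; the barrier at B3LYP-D3(BJ)/def2-SVP should lie within 0.7 kcal/mol of that: in the class itself that held for eight of ten or more of the steps. Left as it stands, this step's 33.2 kcal/mol at B3LYP/def2-SVP lies 0.2 kcal/mol from its barrier at B3LYP-D3(BJ)/def2-SVP; the class's median added gives a sum of 32.7 kcal/mol, 0.7 kcal/mol away: within the allowance; here the barrier at B3LYP/def2-SVP taken as it is lies nearer than the sum; the allowance is the longer of the span's two sides from the median, so a step beyond the end nearer the median can still lie within the allowance. This step is one of the 388 steps counted.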